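The cyclobutyl member: `C1CC([C:9](C2CCC2)=[O+:2][O-:1])C1.[OH2:8]>>C1CC([C:9](C2CCC2)([O:2][OH:1])[OH:8])C1`. The 4-cyanophenyl member: `N#Cc1ccc([C:9](c2ccc(C#N)cc2)=[O+:2][O-:1])cc1.[OH2:8]>>N#Cc1ccc([C:9](c2ccc(C#N)cc2)([O:2][OH:1])[OH:8])cc1`. One class holds both reactions shown: taken from left to right as drawn, either one is an addition of the O-H bond of a single water or alcohol molecule across a carbonyl oxide, computed in the gas phase.

The single change between the two structures is the group on C9: the cyclobutyl member has two cyclobutyl groups there, and the 4-cyanophenyl member has two 4-cyanophenyl groups. Each cyclobutyl group is a saturated four-membered carbon ring. Each 4-cyanophenyl group is a benzene ring bearing a cyano group. On the left-hand side of each reaction stand two separate molecules. One is the carbonyl oxide, in which C9 is doubly bonded to O2, and O2, with a positive formal charge, is bonded to O1, which has a negative formal charge. The other is water, with O8 bonded to H8 and to a second hydrogen. On the right-hand side stands one molecule without formal charges, in which C9 bears O8 as a hydroxy group and also O2, while O1 bears the former H8. For both members the right-hand side has C9-O8 and O1-H8, which the left-hand side lacks; O8-H8 is lost, and C9-O2 drops to a single bond. On both sides the varied groups are bonded directly to C9, an atom whose bonds change, through a ring carbon. Each cyano group stands on the ring carbon opposite the one bonded to C9.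

For both members the reaction energy is taken between the separate, relaxed molecules of the two sides, right-hand side less left-hand side; the four reaction energies are computed at B3LYP-D3(BJ)/def2-SVP for the gas phase; two reaction energies within 1.0 kcal/mol of each other are too close to call; otherwise the more negative one is named as the lower; neither kind of energy has structures of its own: structures and harmonic frequencies are those of B3LYP-D3(BJ)/def2-SVP; in the free energies the temperature is 298.15 K and each molecule is an ideal gas at 1 atm; two molecules end as one in both reactions: translation and rotation are given up for vibration, a loss of entropy that the free energy counts and the electronic energy does not. For the reaction energy in electronic energy the calculation returns -45.5 kcal/mol for the cyclobutyl member and -42.7 kcal/mol for the 4-cyanophenyl member: the cyclobutyl member is lower in reaction energy by 2.8 kcal/mol. The reaction energies in free energy are -30.2 kcal/mol (the cyclobutyl member) and -29.4 kcal/mol (the 4-cyanophenyl member); with a difference of 0.8 kcal/mol no lower member is named. On paper, the 4-cyanophenyl member's reaction forwards and the cyclobutyl member's backwards add up to an exchange, whose energy is the 4-cyanophenyl member's reaction energy less the cyclobutyl member's. The cyclobutyl member's reaction energy shifts by +15.3 kcal/mol between electronic energy and free energy; the 4-cyanophenyl member's shifts by +13.3 kcal/mol; the difference reads +2.8 kcal/mol in electronic energy and +0.8 kcal/mol in free energy and so changes by 2.0 kcal/mol. For 132 pairs from 95 reactions of the class, this change of the kind of energy shifts a reaction energy by 15.4 kcal/mol and the difference within a pair by 0.7 kcal/mol, median sizes; in eight pairs out of ten the difference changes by at most 1.6 kcal/mol; a lower member can be named in electronic energy in 87 pairs: in free energy the same member is lower in 79, the other in 1, and the call is too close in 7; that count includes this pair. If a further pair from the class is to be judged, the difference in free energy can be put equal to the one in electronic energy, a rule that is off by 1.6 kcal/mol or less eight times out of ten; in 79 of the 87 ranked pairs the lower member stays the same; single reaction energies are shifted at least twice as much, 15.4 kcal/mol against 0.7 kcal/mol in the median; the accuracy of the harmonic treatment is not what these counts test. Carried over unchanged, this pair's difference would be off by 2.0 kcal/mol, outside the 1.6 kcal/mol allowed; in electronic energy the lower reaction energy belongs to the cyclobutyl member; in free energy the call is too close.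

How often such an estimate holds was counted on some computed cases of the class; for further cases it may hold less often.

On the same geometries the more reliable ωB97M-V/def2-TZVP gives electronic reaction energies of -43.0 kcal/mol for the cyclobutyl member and -45.7 kcal/mol for the 4-cyanophenyl member. By those values the 4-cyanophenyl member has the lower reaction energy, the reverse of the order found above. In free energy, by the same corrections as above, they become -27.7 kcal/mol for the cyclobutyl member and -32.4 kcal/mol for the 4-cyanophenyl member, so there the 4-cyanophenyl member has the lower reaction energy.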